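What has to happen in `CC(C)C[C:7]#[N+:1][CH-:6]/[CH:8]=[N:3]/C>>CC(C)C[c:7]1[n:3](C)[cH:8][cH:6][n:1]1`, and how high is the barrier?

Let's start with the bonds. One bond is drawn as new, C7-N3, and no bond is drawn as breaking. The atoms C7, N1, C6, C8 and N3 form one connected chain on the left. C7 and N3 are its two ends, so a ring closes when they join.

The step drawn here, read from left to right, is a ring closure of a C-imidoyl nitrile ylide to an imidazole.

Now look at what sits on those atoms. C7 carries the isobutyl group and a triple bond to N1, and N1 bears the formal positive charge. C6 bears the formal negative charge and one hydrogen. C8 carries one hydrogen and a double bond to N3, and N3 carries the methyl group. On the right stands a five-membered ring that keeps both of those groups.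

Your question breaks into smaller ones. How close are the two chain ends at the saddle point? What is the state of the other bonds in the chain there? Has charge shifted on the two ends?

The calculation locates a saddle point with a single imaginary frequency of 141i cm-1. Its geometry has C7-N3 measuring 2.57 Å at the transition state, and the finished ring has C7-N3 measuring 1.38 Å at the product end of the path.

Before we go on to bonding, one word on terms: by bond order is meant the Wiberg bond order in the IAO basis, by charge the IAO charge, at B3LYP-D3(BJ)/def2-SVP. The saddle point shows C7-N3 with a bond order of 0.20 at the transition state, and C7-N3 has covered 10% of the way to its product bond order. Along the chain we find C7-N1 with a bond order of 2.09, C8-N3 with a bond order of 1.72 and C6-C8 with a bond order of 1.21.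

Now the charges, one chain end at a time. The nitrogen end goes from N3 with a charge of -0.31 e at the reactant end of the path to N3 with a charge of -0.32 e at the transition state. The carbon end goes from C7 with a charge of 0.04 e at the reactant end of the path to C7 with a charge of 0.10 e at the transition state.

Where does that place the saddle point between the two ends of the step? This is an early transition state.

We can turn to energies now. The setting, unless another is named: electronic energy, ωB97X-D/def2-SVP//B3LYP-D3(BJ)/def2-SVP, the gas phase, with a barrier measured from the minimum at the reactant end of the path.

How high is the barrier? For the same three structures across five levels, with the saddle point and the minima on both sides kept as optimised at B3LYP-D3(BJ)/def2-SVP, the barrier in electronic energy above the minimum at the reactant end of the path in the gas phase comes to 3.6 kcal/mol at B3LYP-D3(BJ)/def2-SVP, 3.3 kcal/mol at B3LYP-D3(BJ)/def2-TZVP, 1.9 kcal/mol at ωB97M-V/def2-TZVP, 2.5 kcal/mol at ωB97X-D/6-311+G(d,p) and 3.1 kcal/mol at ωB97X-D/def2-SVP.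

Does a continuum of solvent around the molecule alter the barrier? At B3LYP-D3(BJ)/def2-SVP, in electronic energy, the SMD (solvation model based on density) continuum model of acetonitrile in place of the gas phase moves the barrier, counted from the reactant at its lowest located minimum, by 0.5 kcal/mol: the two values count as about the same.

And where does the step end? The ring closure comes out with a -66.2 kcal/mol reaction energy between the minima at the two ends of the path, in electronic energy at ωB97X-D/def2-SVP//B3LYP-D3(BJ)/def2-SVP in the gas phase.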